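`CC(C)(C)[N+:9](=[CH2:4])[O-:1].C[C:6]#[CH:5]>>CC(C)(C)[N:9]1[CH2:4][CH:5]=[C:6](C)[O:1]1`

`CC(C)(C)[N+:9](=[CH2:4])[O-:1].CO[C:6]#[CH:5]>>CO[C:6]1=[CH:5][CH2:4][N:9](C(C)(C)C)[O:1]1`

Read from left to right, both reactions drawn here are of one class: each is a 1,3-dipolar cycloaddition of a nitrone to an alkyne.

Both the methyl member and the methoxy member start from the same nitrone, a three-atom unit of C4, N9 and O1. C4 is a methylene carbon double-bonded to N9, N9 carries the tert-butyl group and a positive charge, and O1 is single-bonded to N9 and carries a negative charge. The partner in each case is a terminal alkyne, with a triple bond between C5, which bears a hydrogen, and C6. Two bonds form in both reactions: C4-C5 joins the methylene carbon to the terminal alkyne carbon, and O1-C6 joins the oxygen to the inner alkyne carbon. No bond is drawn as breaking. C4-N9 drops to a single bond, and C5-C6, a triple bond in the alkyne, is a double bond in the product. The one change between the members is the group on C6: a methyl group in the methyl member and a methoxy group, bound through its oxygen, in the methoxy member. It sits directly on a reacting atom, one of the two alkyne carbons that takes a new bond. Each product is a neutral five-membered ring of O1, N9, C4, C5 and C6, with the tert-butyl group on N9 and the varied group on C6.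

Which barrier is the lower is said only for gaps over 1.0 kcal/mol; a barrier means, for both members, the height above the separated molecules; the barriers are given in electronic energy, in the gas phase; the geometries come from B3LYP-D3(BJ)/def2-SVP for both levels.

At B3LYP/def2-SVP the barrier is 15.0 kcal/mol for the methyl member and 12.5 kcal/mol for the methoxy member; the gap is 2.5 kcal/mol, and the lower barrier is the methoxy member's.

For the methyl member the barrier at B3LYP-D3(BJ)/def2-SVP is 8.5 kcal/mol, for the methoxy member it is 5.7 kcal/mol: the two lie 2.8 kcal/mol apart, and the methoxy member has the lower barrier.

Between B3LYP/def2-SVP and B3LYP-D3(BJ)/def2-SVP the two barriers move by -6.5 kcal/mol (the methyl member) and -6.8 kcal/mol (the methoxy member); with its sign, as the methoxy member's barrier less the methyl member's, the gap reads -2.5 kcal/mol and then -2.8 kcal/mol: a move of 0.3 kcal/mol.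

Across 266 counted pairs of 274 reactions in this class, a single barrier moves by a median of 7.4 kcal/mol, the gap of a pair by a median of 0.6 kcal/mol, signs left aside; eight of ten gaps stay within 1.1 kcal/mol; among the 181 pairs with a called gap at B3LYP/def2-SVP the order is the same at B3LYP-D3(BJ)/def2-SVP for 157, the other way round for 2 and too close to call for 22; this pair is among those counted.

As for a further pair of this class, take the gap at B3LYP/def2-SVP as the estimate of the gap at B3LYP-D3(BJ)/def2-SVP, usually to within 1.1 kcal/mol; a barrier by itself moves by 7.4 kcal/mol in the median, at least twice as far as a gap (0.6 kcal/mol); how true either level is lies outside these numbers.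

With 0.3 kcal/mol, the move of this pair's gap lies within the allowance of 1.1 kcal/mol; and the order stands: the lower barrier is the methoxy member's at B3LYP/def2-SVP and at B3LYP-D3(BJ)/def2-SVP.

How often such an estimate holds was counted on some computed cases of the class; for further cases it may hold less often.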